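`C[C@@H:9]1[CH:8]=[C:5](C(F)(F)F)[CH2:3][C:2]1=[O:4]>>C/[CH:9]=[CH:8]\[C:5](C(F)(F)F)=[CH2:3].[C-:2]#[O+:4]`

`C[C@@H:9]1[CH:8]=[C:5](c2ccc([N+](=O)[O-])cc2)[CH2:3][C:2]1=[O:4]>>C/[CH:9]=[CH:8]\[C:5](c1ccc([N+](=O)[O-])cc1)=[CH2:3].[C-:2]#[O+:4]`

Taken from left to right as drawn, the one reaction is a cheletropic loss of carbon monoxide from a cyclic ketone to a diene and so is the other.

In the trifluoromethyl member and the 4-nitrophenyl member alike, the left-hand side is one molecule, a five-membered cyclic ketone. Its ring runs through C2, C3, C5, C8 and C9: C2 carries O4 as the carbonyl oxygen, C3 is a methylene carbon, C5 and C8 share the ring's carbon-carbon double bond, and C9 carries a methyl group. The right-hand side of each member is two molecules: an open-chain diene with the carbon chain C9, C8, C5, C3, and carbon monoxide, made of C2 and O4. Two bonds break, C9-C2 and C3-C2. C9-C8 rises to a double bond, and C5-C3 rises to a double bond. C8-C5 drops to a single bond. C2-O4, drawn double on the left-hand side, is drawn triple on the right-hand side. The one group that is changed stands on C5: a trifluoromethyl group in the trifluoromethyl member, a 4-nitrophenyl group in the 4-nitrophenyl member. C5 is itself an atom whose bonds change, and on the left-hand side C3 stands between it and C2. On the right-hand side the group is on C5 as an inner carbon of the diene, between C8 and the methylene end C3. The nitro group of the 4-nitrophenyl group sits on the ring carbon para to the bond to C5.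

Which member has the lower, that is the more negative, reaction energy is said only for differences above 1.0 kcal/mol; for both members the reaction energy is taken between the separate, relaxed molecules of the two sides, right-hand side less left-hand side; the structures of reactants and products were optimised once, at B3LYP-D3(BJ)/def2-SVP, and both levels use them; the four reaction energies are electronic energies, computed for the gas phase. For the reaction energy at B3LYP/def2-SVP the calculation returns 28.0 kcal/mol for the trifluoromethyl member and 30.2 kcal/mol for the 4-nitrophenyl member: the trifluoromethyl member is lower in reaction energy by 2.2 kcal/mol. The reaction energies at B3LYP-D3(BJ)/def2-SVP are 31.3 kcal/mol (the trifluoromethyl member) and 32.2 kcal/mol (the 4-nitrophenyl member), 0.9 kcal/mol from each other: no lower member is named. The 4-nitrophenyl member's reaction energy less the trifluoromethyl member's equals the energy of an exchange on paper, in which the 4-nitrophenyl member's reaction runs forwards and the trifluoromethyl member's backwards. As the level changes, the trifluoromethyl member's reaction energy shifts by +3.3 kcal/mol, the 4-nitrophenyl member's by +2.0 kcal/mol; the difference was +2.2 kcal/mol and becomes +0.9 kcal/mol: a change of 1.3 kcal/mol. For 320 pairs from 264 reactions of the class, the median sizes are 3.9 kcal/mol for the shift of a reaction energy and 0.2 kcal/mol for the change of a difference; in eight pairs out of ten the change stays at 0.4 kcal/mol or less; of 192 pairs with a lower member at B3LYP/def2-SVP, that member is still the lower at B3LYP-D3(BJ)/def2-SVP in 178, the other one in none, and the call is too close in 14; this pair is part of that count. For a pair of the class that was not counted, no correction is applied: the difference at B3LYP/def2-SVP is taken over at B3LYP-D3(BJ)/def2-SVP, and eight times out of ten that misses by 0.4 kcal/mol or less; in 178 of the 192 ranked pairs the lower member stays the same; the 0.2 kcal/mol of a difference compares with 3.9 kcal/mol for a reaction energy on its own: at least double; the counts compare one setting with the other and give no verdict on either level. For this pair the rule is off by 1.3 kcal/mol, a miss outside the 0.4 kcal/mol that covers eight pairs in ten; the ranking that can be given at B3LYP/def2-SVP, with the trifluoromethyl member lower, is too close to call at B3LYP-D3(BJ)/def2-SVP.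

How often such an estimate holds was counted on some computed cases of the class; for further cases it may hold less often.

On the same geometries the more reliable ωB97M-V/def2-TZVP gives reaction energies of +26.4 kcal/mol for the trifluoromethyl member and +26.7 kcal/mol for the 4-nitrophenyl member.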